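`O=[C:8]1N[CH2:6]C[NH:9]1`

Let us draw the ring in which the bonds change. At the saddle point the reacting atoms form a ring of four atoms, and two of its corners are joined through the travelling hydrogen H6. We start from `O=[C:8]1N[CH2:6]C[NH:9]1`, a five-membered ring with a carbonyl carbon C8 held between two nitrogens and two methylene carbons closing the loop. H6 begins on C6, the methylene carbon next to the unlabelled nitrogen. N9 is the nitrogen on the other side of C8, and it already carries one hydrogen of its own.

Now we move H6 across. C6-H6 breaks and N9-H6 forms in the same step. What we are left with is `O=[C:8]1N[CH-:6]C[NH2+:9]1`: C6 carries a formal negative charge, N9 carries two hydrogens and a formal positive charge, and the five-membered ring itself stays closed. The whole event reads `O=[C:8]1N[CH2:6]C[NH:9]1>>O=[C:8]1N[CH-:6]C[NH2+:9]1`.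

The saddle point and the minima on both sides of it were optimised at B3LYP-D3(BJ)/def2-SVP in the gas phase. Every other level we look at is a single point on those structures. That leaves us with the questions for the board. How high is the climb to this four-membered arrangement? And how much does that figure move when we change the level and keep the structures?

Let us fix our convention: what follows is electronic energy at B3LYP-D3(BJ)/def2-SVP in the gas phase wherever nothing else is named, with each barrier counted from the minimum at the reactant end of the path.

We take the shifts in the order of the names. The calculation gives that going from B3LYP-D3(BJ)/def2-SVP to B3LYP/def2-SVP//B3LYP-D3(BJ)/def2-SVP, in electronic energy in the gas phase, moves the barrier, counted from the minimum at the reactant end of the path, by 0.6 kcal/mol, which counts as about the same. Then we turn to the remaining level, and the calculation gives that going from B3LYP-D3(BJ)/def2-SVP to M06-2X/def2-TZVP//B3LYP-D3(BJ)/def2-SVP, in electronic energy in the gas phase, raises the barrier, counted from the minimum at the reactant end of the path, by 1.1 kcal/mol.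

With the shifts on the board we can write the barriers themselves beside them, in the same order of levels. According to the calculation, keeping the structures of the saddle point and of the minima on both sides as B3LYP-D3(BJ)/def2-SVP gave them, the barrier in electronic energy above the minimum at the reactant end of the path in the gas phase is 84.2 kcal/mol at B3LYP-D3(BJ)/def2-SVP, 84.9 kcal/mol at B3LYP/def2-SVP and 85.4 kcal/mol at M06-2X/def2-TZVP.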